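`FC(F)(F)c1ccc(CC[S@@H+:4][SiH2-:6])cc1`

S4 carries a formal positive charge and has three neighbours: H4, the silicon atom Si6 and a methylene group. A second methylene group links that one to a benzene ring, and a trifluoromethyl group stands on the ring opposite this chain. Si6 carries a formal negative charge and bears two hydrogens of its own besides its bond to S4. The step as drawn is `FC(F)(F)c1ccc(CC[S@@H+:4][SiH2-:6])cc1>>FC(F)(F)c1ccc(CC[S:4][SiH3:6])cc1`.

As drawn, from left to right, this step is a shift of a hydrogen from sulfur to silicon in the Lewis adduct of a silylene with a single thiol molecule, the second half of the insertion into the S-H bond, computed in the gas phase.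

Which bonds change between the named atoms? S4-H4 breaks. Si6-H4 forms. The two atoms at the ends of the shift are neighbours, joined by Si6-S4 on both sides of the drawing.

What is new in the product? In `FC(F)(F)c1ccc(CC[S:4][SiH3:6])cc1`, Si6 bears three hydrogens, the former H4 among them, and S4 has two neighbours, Si6 and the methylene group. Neither atom carries a formal charge now.

The geometries come from B3LYP-D3(BJ)/def2-SVP; the barriers, electronic energies in the gas phase, count from the reactant at its lowest located minimum.

+1.3 kcal/mol: by so much this step's barrier moves from B3LYP-D3(BJ)/def2-SVP, 16.9 kcal/mol, to B3LYP-D3(BJ)/def2-TZVP, 18.2 kcal/mol.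

In its class the 141 steps computed alike have a median move of +1.1 kcal/mol; eight of ten moves range from +0.3 kcal/mol to +1.5 kcal/mol: this step lies inside that span.

What carries over to a next step computed alike is the barrier at B3LYP-D3(BJ)/def2-SVP plus the class's median, with an allowance of 0.8 kcal/mol, as an estimate of the barrier at B3LYP-D3(BJ)/def2-TZVP: it held in eight of ten or more of these steps.

Taken as it is, this step's barrier at B3LYP-D3(BJ)/def2-SVP misses the one at B3LYP-D3(BJ)/def2-TZVP by 1.3 kcal/mol; the median puts the sum at 18.0 kcal/mol, a distance of 0.2 kcal/mol: within the allowance.

This step is not among the 141 steps counted.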